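Notes on one step: `C[N:3]([OH:8])[CH2:7]O>>C[NH:3][CH:7](O)[OH:8]`.

The forecaster pictured a concerted exchange across the carbon-nitrogen bond. H7 would travel from C7 to N3, and O8 would travel from N3 to C7 in the same event.

Reading the drawing first: N3 carries the methyl group, the hydroxyl oxygen O8 and C7. C7 carries a hydroxyl group of its own and two hydrogens, one of them H7. C7-H7 and N3-O8 break; N3-H7 and C7-O8 form. In the product, C7 bears two hydroxyl groups and N3 bears the former H7, and the carbon-nitrogen bond stays in place.

The forecaster reasoned that four bonds changing in a tight ring of four atoms would pay a penalty in poor orbital overlap. It argued that this penalty should weigh on the barrier whatever energy the step releases. The forecaster thought that the weak nitrogen-oxygen bond should keep the barrier under the values of exchanges across carbon-carbon bonds. The forecaster reasoned that trading this weak bond for a much stronger carbon-oxygen bond should release a great deal of energy. It inferred that such a step should have a transition state displaced toward the reactants. The forecaster judged that four-centre exchanges should lean the other way by nature. The forecaster concluded that these two pulls would balance in a central transition state, and it guessed a value for the barrier from the same balance. For the geometry the forecaster expected C7-H7 to be modestly stretched and C7-O8 to be still long.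

Now the height of the climb. What follows is electronic energy at ωB97M-V/def2-TZVP on geometries from B3LYP-D3(BJ)/def2-SVP in the gas phase wherever nothing else is named, with each barrier counted from the minimum at the reactant end of the path. For this step the calculation arrives at a barrier in electronic energy above the minimum at the reactant end of the path at ωB97M-V/def2-TZVP//B3LYP-D3(BJ)/def2-SVP in the gas phase that comes to 86.5 kcal/mol. The blind forecast of 48.0 kcal/mol for the barrier in electronic energy above the minimum at the reactant end of the path at ωB97M-V/def2-TZVP//B3LYP-D3(BJ)/def2-SVP in the gas phase lies 38.5 kcal/mol under the calculated value. The same path carries a -40.8 kcal/mol reaction energy in electronic energy between the minima at the two ends of the path at ωB97M-V/def2-TZVP//B3LYP-D3(BJ)/def2-SVP in the gas phase.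

Next the geometry, bond by bond, beginning at carbon. For the carbon-hydrogen bond on C7, the optimised structures have a C7-H7 distance of 1.10 Å at the reactant end of the path and a C7-H7 distance of 1.51 Å at the transition state. The forecast of 1.30 Å for C7-H7 is 0.21 Å shorter than the calculated value. The other bond at C7 enters with a C7-O8 distance of 1.40 Å at the product end of the path and a C7-O8 distance of 2.13 Å at the transition state. The forecast of 1.90 Å for C7-O8 is 0.23 Å shorter than the calculated value. Over at nitrogen, the bond to oxygen has an N3-O8 distance of 1.44 Å at the reactant end of the path and an N3-O8 distance of 2.04 Å at the transition state. The bond to hydrogen has an N3-H7 distance of 1.49 Å and an N3-H7 distance of 1.02 Å at the product end of the path.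

What does the motion across the top look like? The saddle point has a single imaginary frequency of 1478i cm-1. In that mode, N3-H7 makes up 50% of the stretching of the four forming and breaking bonds in the imaginary mode, and C7-H7 makes up 40% of the stretching of the four forming and breaking bonds in the imaginary mode. For the bonds to oxygen, C7-O8 makes up 5% of the stretching of the four forming and breaking bonds in the imaginary mode, and N3-O8 makes up 5% of the stretching of the four forming and breaking bonds in the imaginary mode.

Then the electrons. By bond order is meant the Wiberg bond order in the IAO basis, by charge the IAO charge, at B3LYP-D3(BJ)/def2-SVP. The migrating oxygen appears as O8 with a charge of -0.48 e at the reactant end of the path and O8 with a charge of -0.76 e at the transition state. Its new partner appears as C7 with a charge of 0.08 e at the reactant end of the path and C7 with a charge of 0.31 e at the transition state. The migrating hydrogen appears as H7 with a charge of 0.14 e at the reactant end of the path and H7 with a charge of 0.02 e at the transition state.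

How far has each bond travelled by the top? The bond order of C7-H7 at the transition state, 0.34, and that of N3-O8, 0.37, are about the same. The bond order of C7-O8 at the transition state, 0.20, is smaller than that of N3-H7, 0.33. Counted as progress, C7-H7 has covered 63% of the way to its product bond order at the transition state, and N3-O8 has covered 65% of the way to its product bond order. On the forming side, N3-H7 has covered 36% of the way to its product bond order, and C7-O8 has covered 19% of the way to its product bond order. Along the path C7-H7 changes before C7-O8, and along the path C7-O8 lags behind N3-O8. On average the four forming and breaking bonds stand at 46% of their change in bond order at the transition state. The blind forecast that the transition state would be central holds: the saddle point is central.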